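`O=[c:8]1[o:9][c:4](-c2cccc(-c3ccc(Br)cc3)c2)[n:6][s:1]1`

What does this five-membered ring give when it comes apart, and how high is the barrier on the way there?

Let us begin with what sits on the ring. Carbon C4 carries the only substituent, a benzene ring. That benzene ring bears, meta to C4, a second benzene ring, and this second ring has a bromine para to the link between the two. Carbon C8 carries an exocyclic carbonyl oxygen, so it is the carbonyl carbon of the ring. The neighbours of C8 in the ring are the sulfur S1 and the oxygen O9. The ring as drawn has five atoms. Walk round it: S1 is bonded to the nitrogen N6, N6 is bonded to C4 by a double bond, C4 is bonded to O9, O9 is bonded to C8, and C8 is bonded back to S1.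

Now write the reaction out: `O=[c:8]1[o:9][c:4](-c2cccc(-c3ccc(Br)cc3)c2)[n:6][s:1]1>>O=[C:8]=[O:9].Brc1ccc(-c2cccc([C:4]#[N+:6][S-:1])c2)cc1`

What has to happen at these atoms? On the right stands carbon dioxide, built from C8, O9 and the carbonyl oxygen. To set it free, two bonds must break: C4-O9 and S1-C8. In the same step C8-O9 rises to a double bond and C4-N6 rises to a triple bond. The bond between nitrogen and sulfur is drawn single on both sides. The second product is an open chain of carbon, nitrogen and sulfur, drawn with a positive charge on N6 and a negative charge on S1. The aryl arm stays on C4, and the carbon-bromine bond stands among none of the bonds that change.

So how high is the barrier to this ring cleavage?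

No structure was relaxed in a solvent: each number there rests on single points at the gas-phase geometries and is set against the gas phase; energies are electronic, at B3LYP-D3(BJ)/def2-SVP, the barrier counted from the minimum at the reactant end of the path; 0.5 kcal/mol or less counts as about the same. For the loss of carbon dioxide from the ring, the calculation gives a barrier of 34.1 kcal/mol in the gas phase. In acetonitrile the conductor-like model lowers the barrier by 1.1 kcal/mol and SMD lowers it by 1.5 kcal/mol. In toluene the conductor-like model lowers the barrier by 0.5 kcal/mol and SMD lowers it by 0.9 kcal/mol: the first counts as about the same as in the gas phase. Of the two solvents in the conductor-like model, acetonitrile gives the lower barrier, by 0.6 kcal/mol. Charges are IAO charges. The labelled atoms are the ring sulfur S1, the ring nitrogen N6, the aryl-bearing carbon C4, the carbonyl carbon C8 and the ring oxygen O9; at them C4-O9 and S1-C8 break, while C4-N6 and C8-O9 gain bond order. At the transition state the labelled atoms bear 0.20 e less charge, signs aside, than at the reactant end of the path. Take 100 steps computed alike whose labelled atoms bear over 0.10 e less charge, signs aside, at the transition state: acetonitrile in the conductor-like model lowers the barrier in 31 of them, leaves it about the same in 35 and raises it in 34; this step is among the 31 with the lower barrier; in SMD acetonitrile lowers this step's barrier. With the geometries unchanged, a better level, ωB97M-V/def2-TZVP, gives this step a gas-phase barrier of 41.8 kcal/mol.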